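Question: how high is the barrier when `C[C:8](C)=[N+:4]=[N-:3]` adds to `C/[CH:2]=[CH:1]/SC` to give `CS[C@H]1[C@H](C)N=NC1(C)C`, and what does that number depend on?

Start with the drawn structures. C8 carries two methyl groups and is joined to N4, which is joined to the terminal N3. C1 of the alkene carries the methylthio group and C2 a methyl group. C8-C1 forms and N3-C2 forms, and the reacting atoms make a ring of five atoms at the transition state.

The forecaster mistakenly reasoned that the thioether would make this orientation the electronically mismatched one; the sulfur donor makes C2 the nucleophilic alkene carbon, so joining C2 to N3 and C1 to the nucleophilic C8 is the matched pairing by polarity. It reasoned that the groups on C8, C1 and C2 should push the barrier up further. For the reaction energy the forecaster argued that trading two pi bonds for two sigma bonds should release much energy, and that the substituents around the new ring would trim this somewhat.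

Now the convention: unless something else is named, an energy here is an electronic energy at ωB97M-V/def2-TZVP on geometries from B3LYP-D3(BJ)/def2-SVP in the gas phase, and a barrier is counted from the separated molecules. For this saddle point the calculation finds a barrier of 15.7 kcal/mol in electronic energy above the separated molecules at ωB97M-V/def2-TZVP//B3LYP-D3(BJ)/def2-SVP in the gas phase. On the height of the climb, the blind forecast of 22.0 kcal/mol for the barrier in electronic energy above the separated molecules at ωB97M-V/def2-TZVP//B3LYP-D3(BJ)/def2-SVP in the gas phase lies 6.3 kcal/mol over the calculated value. The two sides of the step are separated by a -41.5 kcal/mol reaction energy in electronic energy between the separate, relaxed molecules of the two sides at ωB97M-V/def2-TZVP//B3LYP-D3(BJ)/def2-SVP in the gas phase. The blind forecast of -35.0 kcal/mol for the reaction energy in electronic energy between the separate, relaxed molecules of the two sides at ωB97M-V/def2-TZVP//B3LYP-D3(BJ)/def2-SVP in the gas phase lies 6.5 kcal/mol over the calculated value.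

Next comes the kind of energy. Zero-point energy is the vibrational energy that a molecule keeps even in its lowest vibrational state. With it included, the same saddle point has a barrier of 17.0 kcal/mol in electronic energy with zero-point energy above the separated molecules at ωB97M-V/def2-TZVP//B3LYP-D3(BJ)/def2-SVP in the gas phase. In enthalpy the result is a barrier of 16.3 kcal/mol in enthalpy above the separated molecules at ωB97M-V/def2-TZVP//B3LYP-D3(BJ)/def2-SVP in the gas phase. The free energy brings a barrier of 29.8 kcal/mol in free energy (harmonic, 1 atm) above the separated molecules at ωB97M-V/def2-TZVP//B3LYP-D3(BJ)/def2-SVP in the gas phase. With the other treatment of the low modes one obtains a barrier of 30.4 kcal/mol in free energy (low modes after Grimme, 1 atm) above the separated molecules at ωB97M-V/def2-TZVP//B3LYP-D3(BJ)/def2-SVP in the gas phase. Changing the standard state leaves a barrier of 28.5 kcal/mol in free energy (low modes after Grimme, 1 M) above the separated molecules at ωB97M-V/def2-TZVP//B3LYP-D3(BJ)/def2-SVP in the gas phase.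

Finally the level of theory, on unchanged geometries: the barrier in electronic energy above the separated molecules in the gas phase, always with the saddle point and the minima on both sides as optimised at B3LYP-D3(BJ)/def2-SVP, comes to 12.0 kcal/mol at B3LYP-D3(BJ)/def2-SVP, 11.7 kcal/mol at PBE0-D3(BJ)/def2-SVP, 18.6 kcal/mol at ωB97X-D/def2-TZVP and 15.7 kcal/mol at ωB97M-V/def2-TZVP. Against the level of the geometry, set against B3LYP-D3(BJ)/def2-SVP, PBE0-D3(BJ)/def2-SVP//B3LYP-D3(BJ)/def2-SVP moves the barrier, counted from the separated molecules, by 0.3 kcal/mol, which counts as about the same, both in electronic energy in the gas phase. Likewise, set against B3LYP-D3(BJ)/def2-SVP, ωB97X-D/def2-TZVP//B3LYP-D3(BJ)/def2-SVP raises the barrier, counted from the separated molecules, by 6.6 kcal/mol, both in electronic energy in the gas phase.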